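`CC(=O)[N:2]=[S@@:6](C1OCCO1)[CH2:9][C:8](C)=[CH2:1]`

The bond C1-N2 has to be made and the bond C9-S6 broken in `CC(=O)[N:2]=[S@@:6](C1OCCO1)[CH2:9][C:8](C)=[CH2:1]>>CC(=O)[N:2]([CH2:1][C:8](C)=[CH2:9])[S:6]C1OCCO1`. The step drawn here, read from left to right, is a [2,3] rearrangement of an allyl sulfilimine to an N-allyl sulfenamide. In the reactant, S6 carries three groups: N2, to which it is drawn with a double bond; the methylene carbon C9 of the allyl chain; and a five-membered dioxolane ring, attached through the ring carbon that stands between the two oxygens. Besides S6, N2 bears an acetyl group. The allyl chain runs from C9 to C8, which carries a methyl group, and on to the terminal methylene carbon C1, joined to C8 by a double bond. The atoms N2, S6, C9, C8 and C1 make up a chain of five, and the new bond joins its two ends. In the product, C1-N2 is the new bond, and N2 bears the acetyl group, C1 and S6. C8-C9 rises to a double bond, C1-C8 drops to a single bond, and C9 is the terminal methylene carbon. S6 has lost C9, and its bond to nitrogen is drawn single. Barriers from the reactant at its lowest located minimum, in electronic energy, in the gas phase, on geometries optimised at B3LYP-D3(BJ)/def2-SVP. At B3LYP-D3(BJ)/def2-SVP this step's barrier is 13.3 kcal/mol, at B3LYP-D3(BJ)/def2-TZVP 17.4 kcal/mol: a move by +4.1 kcal/mol. In its class 70 steps are computed alike, median move +3.6 kcal/mol; eight of ten are found in the span from +2.7 kcal/mol to +4.5 kcal/mol: this step lies inside that span. The barrier at B3LYP-D3(BJ)/def2-TZVP of a next step computed alike is estimated by its barrier at B3LYP-D3(BJ)/def2-SVP with the class's median added, give or take 0.9 kcal/mol: among the steps counted the allowance covered eight of ten or more. With nothing added this step's barrier at B3LYP-D3(BJ)/def2-SVP lies 4.1 kcal/mol from the one at B3LYP-D3(BJ)/def2-TZVP; the class's median brings it to 16.9 kcal/mol, which is 0.5 kcal/mol off: within the allowance. This step is one of the 70 steps counted.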